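The bonds to be made and broken can be read from `C[BH-:4](C)[N+:8](c1ccc(Br)cc1)=[CH2:5]>>C[B:4](C)[N:8](c1ccc(Br)cc1)[CH3:5]`: H4-C5 forms and B4-H4 breaks. The step drawn here, read from left to right, is a hydride shift from boron to carbon in the Lewis adduct of a borane and an imine. The step starts from the Lewis adduct of the borane and the imine, and the B-N bond stays; the saddle point and the path are computed here for that adduct alone, in the gas phase.

On the left, B4 carries two methyl groups and H4 and bears a formal negative charge, while N8 carries a formal positive charge, the para-bromophenyl ring and a double bond to the methylene end C5. On the right, C5-N8 drops to a single bond, C5 is a methyl carbon on N8, and B4 has no formal charge. H4 therefore moves between two atoms that both stand on N8. How far is H4 from C5 at the saddle point, and how long is B4-H4 there? Where between reactant and product does that point lie?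

The optimised saddle point has H4-C5 at 1.94 Å and B4-H4 at 1.26 Å at the transition state. The two ends of the path supply the reference values, B4-H4 measuring 1.23 Å at the reactant end of the path and H4-C5 measuring 1.10 Å at the product end of the path. By bond order is meant the Wiberg bond order in the IAO basis, by charge the IAO charge. How far has each bond travelled? H4-C5 has made 10% of its change in bond order at the transition state, and B4-H4 has made 17% of its change in bond order. The two forming and breaking bonds have made 14% of their change in bond order on average. At N8, the saddle point has C5-N8 with a bond order of 1.53 and B4-N8 with a bond order of 0.48. The transition state is early, and along the path the bonds change in one stage.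

Which charges do the moving hydrogen and its new partner carry on the way? The calculation places a charge of -0.06 e on H4 at the reactant end of the path and a charge of 0.00 e on H4 at the transition state. The partner has a charge of -0.06 e on C5 at the reactant end of the path and a charge of -0.01 e on C5 at the transition state.

How high is the climb to this saddle point? Unless something else is named, barriers are counted from the reactant at its lowest located minimum and given in electronic energy with zero-point energy, in the gas phase, at B3LYP-D3(BJ)/def2-SVP. Level after level on the same structures (the saddle point and the minima on both sides, from B3LYP-D3(BJ)/def2-SVP), the barrier in electronic energy with zero-point energy above the reactant at its lowest located minimum in the gas phase reads 23.2 kcal/mol at B3LYP-D3(BJ)/def2-SVP, 23.8 kcal/mol at M06-2X/def2-TZVP, 23.5 kcal/mol at ωB97M-V/def2-TZVP and 23.8 kcal/mol at ωB97X-D/def2-TZVP. What does a continuum medium do to this climb? At B3LYP-D3(BJ)/def2-SVP, in electronic energy, the SMD (solvation model based on density) continuum model of acetonitrile in place of the gas phase raises the barrier, counted from the reactant at its lowest located minimum, by 2.4 kcal/mol. Where does the step end? The path closes with a reaction energy of -36.7 kcal/mol at B3LYP-D3(BJ)/def2-SVP in the gas phase, in electronic energy with zero-point energy, between the reactant and the product, each at its lowest located minimum.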